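`CN1C[CH2:10][C:3](=O)[CH2:11]C1=O>>CN(C[CH3:10])C(=O)[CH:11]=[C:3]=O` is the first reaction, and `CC1[N:8]=[N:4][C:5](=O)[NH:7]1>>CC1[N:8]([N:4]=[C:5]=O)[NH:7]1` is the second reaction. When two barriers such as these are followed from electronic energy through to free energy, do they keep their order, and do they keep their distance from one another?

Start with the first reaction and its starting material, `CN1C[CH2:10][C:3](=O)[CH2:11]C1=O`. It is a six-membered ring holding one nitrogen and five carbons. The nitrogen carries a methyl group and belongs to an amide whose carbonyl carbon is part of the ring. A second carbonyl group, a ketone, also sits in the ring. C3 is the ketone carbon. C11 is the methylene carbon between the two carbonyl groups, and H11 is one of its hydrogens. C10 is the methylene carbon on the other side of C3, and one other methylene links C10 to the nitrogen.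

Four bonds change among these four atoms. C10-C3 breaks, and with it the ring opens. C11-H11 breaks and C10-H11 forms, which carries the hydrogen across from one neighbour of C3 to the other. C11-C3 rises to a double bond. The product `CN(C[CH3:10])C(=O)[CH:11]=[C:3]=O` is an open chain. C10 has become the methyl end of an ethyl group on nitrogen, and the amide is untouched. C11 and C3, with the old ketone oxygen, make up a ketene unit attached to the amide carbonyl. At the transition state the reacting atoms H11, C10, C3 and C11 form a ring of four atoms.

Now the second reaction, which starts from `CC1[N:8]=[N:4][C:5](=O)[NH:7]1`. This is a five-membered ring with three nitrogens and two carbons. One carbon bears a methyl group and a hydrogen; the other is the carbonyl carbon, C5. N8 and N4 are joined by a double bond, with N8 attached to the methyl-bearing carbon and N4 attached to C5. N7 bears a hydrogen and bridges C5 and the methyl-bearing carbon.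

N7-C5 breaks and N7-N8 forms. C5-N4 rises to a double bond, and N4-N8 drops to a single bond. The product is `CC1[N:8]([N:4]=[C:5]=O)[NH:7]1`. It keeps a ring, now of three atoms: one carbon and two nitrogens. Those nitrogens are N7 and N8. N7 keeps its hydrogen throughout. Outside the ring, N8 carries an isocyanate group built from N4, C5 and the oxygen. At the transition state the reacting atoms N7, N8, N4 and C5 form a ring of four atoms.

Read side by side, the two drawings share several features. Each starts from one ring compound with a carbonyl group in the ring. Each cuts a ring bond at a carbonyl carbon. That carbon ends up doubly bonded to both of its neighbours, within a ketene in the first reaction and within an isocyanate in the second reaction. Each passes through a ring of four reacting atoms. There are differences too. The first reaction ends with no ring at all and the second reaction with a three-membered one. The atoms at work in the first reaction are carbons and a hydrogen; in the second reaction they are nitrogens and one carbon. The ring sizes at the start and the groups left standing differ as well.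

One point of the comparison needs stating outright: in the first reaction a hydrogen is among the atoms whose bonds form or break, in the second reaction none is; both start from one molecule and end as one.

Each barrier is counted from the minimum at the reactant end of the path; all stand at ωB97M-V/def2-TZVP on geometries from B3LYP-D3(BJ)/def2-SVP in the gas phase. Zero-point and thermal terms come from the frequencies at B3LYP-D3(BJ)/def2-SVP, at 298.15 K. The barrier of the first reaction, kind by kind, in kcal/mol: 88.3 (electronic energy), 83.7 (with zero-point energy), 83.7 (enthalpy), 84.1 (free energy, harmonic, 1 atm), 83.8 (free energy, low modes after Grimme, 1 M). The barrier of the second reaction, kind by kind, in kcal/mol: 84.3 (electronic energy), 81.7 (with zero-point energy), 81.8 (enthalpy), 81.7 (free energy, harmonic, 1 atm), 81.6 (free energy, low modes after Grimme, 1 M).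

What does zero-point energy do to each barrier? According to the calculation, zero-point energy shifts the first reaction's barrier by -4.6 kcal/mol and the second reaction's by -2.6 kcal/mol; 2.0 kcal/mol lies between the two steps, and the lower one is the first reaction's. And what of the change from enthalpy to free energy? Going from enthalpy to free energy (harmonic, 1 atm) moves the first reaction's barrier by +0.4 kcal/mol and the second's by -0.1 kcal/mol: about the same step in both. How do the two zero-point steps sit among other computed reactions of their own type? -4.6 kcal/mol is the first reaction's zero-point step; the 2,900 computed reactions from one molecule with a hydrogen among the atoms whose bonds form or break have a median of -3.7 kcal/mol, with the first tenth at -5.5 kcal/mol and the last at -2.6 kcal/mol: it lies between the two tenths. -2.6 kcal/mol is the second reaction's zero-point step; the 4,051 computed reactions from one molecule with no hydrogen among the atoms whose bonds form or break have a median of -1.8 kcal/mol, with the first tenth at -3.3 kcal/mol and the last at -0.8 kcal/mol: it lies between the two tenths. One change is left on the way, that of the standard state. From 1 atm to 1 M neither free-energy barrier moves: in each reaction one species becomes one saddle point. That brings back the opening question: where do the two barriers stand at each end of the walk? In the calculation the first reaction's barrier is the higher in both: by 4.0 kcal/mol in electronic energy and by 2.2 kcal/mol in free energy (low modes after Grimme, 1 M), a gap narrower by 1.8 kcal/mol. Is the direction of the zero-point gap a common one among reactions set side by side like this? Here the zero-point step is the lower where a hydrogen is among the atoms whose bonds form or break, as in 81 of 100 pairs of this kind.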